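I read the drawing first: `C=C/[CH:6]=[C:1](Oc1ccccc1)\[CH:8]=[CH:9]/[CH3:2]>>C=C[CH2:6]/[C:1](Oc1ccccc1)=[CH:8]\[CH:9]=[CH2:2]`. C1 carries the phenoxy group. C6 is double-bonded to C1 and carries a vinyl group. C8 joins C1 to C9. C2 is a methyl carbon on C9, and H2 sits on it.

As drawn, from left to right, this step is a [1,5]-sigmatropic hydrogen shift.

I commit to the bonds. The H2-C2 bond breaks and the H2-C6 bond forms. C2-C9 rises to a double bond, and so does C8-C1. C9-C8 drops to a single bond, and so does C1-C6.

Now the height of the climb. From the structures, the cis chain should bring C2 and C6 close. The forecaster reasoned that the cyclic arrangement would be reachable with little twisting. It reasoned that a stretched carbon-hydrogen bond would cost energy with no charge separation to help. To the forecaster, the phenoxy group on C1 had little direct influence on the migrating hydrogen.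

The energy of the step gets its own expectation. The forecaster argued that the product would cut the vinyl group off from conjugation. It reasoned that the new terminal double bond would lose its alkyl substitution. Some energy should come back from relief around C1. The forecaster concluded that the step should be uphill.

I need my frame before any number. Energies are given in electronic energy at ωB97M-V/def2-TZVP//B3LYP-D3(BJ)/def2-SVP in the gas phase, unless something else is named, and a barrier is counted from the reactant at its lowest located minimum.

The step carries a barrier of 38.8 kcal/mol in electronic energy above the reactant at its lowest located minimum at ωB97M-V/def2-TZVP//B3LYP-D3(BJ)/def2-SVP in the gas phase. The blind forecast of 33.0 kcal/mol for the barrier in electronic energy above the reactant at its lowest located minimum at ωB97M-V/def2-TZVP//B3LYP-D3(BJ)/def2-SVP in the gas phase came out 5.8 kcal/mol too low.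

I go through the kinds of energy one at a time, starting with zero-point energy. Going from electronic energy to electronic energy with zero-point energy at B3LYP-D3(BJ)/def2-SVP in the gas phase lowers the barrier, counted from the reactant at its lowest located minimum, by 2.9 kcal/mol. I write down a barrier of 35.9 kcal/mol in electronic energy with zero-point energy above the reactant at its lowest located minimum at ωB97M-V/def2-TZVP//B3LYP-D3(BJ)/def2-SVP in the gas phase.

Enthalpy is my next stop. Going from electronic energy to enthalpy at B3LYP-D3(BJ)/def2-SVP in the gas phase lowers the barrier, counted from the reactant at its lowest located minimum, by 3.8 kcal/mol. That leaves a barrier of 35.0 kcal/mol in enthalpy above the reactant at its lowest located minimum at ωB97M-V/def2-TZVP//B3LYP-D3(BJ)/def2-SVP in the gas phase.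

Now free energy, with harmonic modes. Going from electronic energy to free energy (harmonic, 1 atm) at B3LYP-D3(BJ)/def2-SVP in the gas phase moves the barrier, counted from the reactant at its lowest located minimum, by 0.2 kcal/mol, which counts as about the same. The entry here is a barrier of 38.6 kcal/mol in free energy (harmonic, 1 atm) above the reactant at its lowest located minimum at ωB97M-V/def2-TZVP//B3LYP-D3(BJ)/def2-SVP in the gas phase.

I treat the low modes next. Going from electronic energy to free energy (low modes after Grimme, 1 atm) at B3LYP-D3(BJ)/def2-SVP in the gas phase lowers the barrier, counted from the reactant at its lowest located minimum, by 1.2 kcal/mol. I note a barrier of 37.6 kcal/mol in free energy (low modes after Grimme, 1 atm) above the reactant at its lowest located minimum at ωB97M-V/def2-TZVP//B3LYP-D3(BJ)/def2-SVP in the gas phase.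

One term remains. A standard state is the reference pressure or concentration at which the free energy of a dissolved species is quoted. With the concentration as reference, I settle on a barrier of 37.6 kcal/mol in free energy (low modes after Grimme, 1 M) above the reactant at its lowest located minimum at ωB97M-V/def2-TZVP//B3LYP-D3(BJ)/def2-SVP in the gas phase.

Where does the count start? Everything so far starts from the reactant at its lowest located minimum. The path has a minimum of its own at the reactant end. From that point I count a barrier of 35.5 kcal/mol in electronic energy above the minimum at the reactant end of the path at ωB97M-V/def2-TZVP//B3LYP-D3(BJ)/def2-SVP in the gas phase.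

Where does the step lead? The path ends at a reaction energy of 2.9 kcal/mol in electronic energy between the minima at the two ends of the path at ωB97M-V/def2-TZVP//B3LYP-D3(BJ)/def2-SVP in the gas phase. The geometry level gives a reaction energy of 3.9 kcal/mol in electronic energy between the minima at the two ends of the path at B3LYP-D3(BJ)/def2-SVP in the gas phase. The relaxed molecules show a reaction energy of 1.5 kcal/mol in electronic energy between the separate, relaxed molecules of the two sides at ωB97M-V/def2-TZVP//B3LYP-D3(BJ)/def2-SVP in the gas phase. The blind forecast of 5.0 kcal/mol for the reaction energy in electronic energy between the separate, relaxed molecules of the two sides at ωB97M-V/def2-TZVP//B3LYP-D3(BJ)/def2-SVP in the gas phase came out 3.5 kcal/mol too high.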